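Which bonds have to be made and broken in `COC(=O)[C:5]#[N+:1][N-:6]C.CO[C:4](C)=[CH2:7]>>COC(=O)[C:5]1=[N:1][N:6](C)[CH2:7][C@:4]1(C)OC`? The step drawn here, read from left to right, is a 1,3-dipolar cycloaddition of a nitrile imine to an alkene. You make two new bonds, C5-C4 and N6-C7, and you pull no bonded pair of atoms apart. What changes among the old bonds? C4-C7 drops to a single bond, and C5-N1, a triple bond on the left, is a double bond on the right.

What is each molecule? On the left stands the nitrile imine, an open chain of C5, N1 and N6, with a formal plus charge on N1 and a formal minus charge on N6. Beside it stands the alkene, with C4 and C7 as its alkene carbons. What sits at the reacting atoms? C5 carries a methyl ester group, and N6 carries a methyl group. C4 carries a methoxy group and a methyl group, and C7 is a methylene end. On the right you have one molecule, a five-membered ring of C5, N1, N6, C7 and C4, with no formal charges. C4 is a stereocentre, drawn with one configuration.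

One set of geometries, optimised at B3LYP-D3(BJ)/def2-SVP, serves both levels; by reaction energy is meant the difference between the separate, relaxed molecules of the two sides; electronic energies in the gas phase are used throughout. From B3LYP-D3(BJ)/def2-SVP to ωB97M-V/def2-TZVP this step's reaction energy goes from -61.1 kcal/mol to -64.7 kcal/mol; the shift is -3.6 kcal/mol. Among the 323 steps counted for this class, shifts run from -6.4 kcal/mol to -2.9 kcal/mol in eight cases of ten, with a median of -5.1 kcal/mol; among those counted, this step lies inside that span. With a further step of this class in hand, the estimate of the reaction energy at ωB97M-V/def2-TZVP is the value at B3LYP-D3(BJ)/def2-SVP less 5.1 kcal/mol; the margin is 2.2 kcal/mol, that span's farthest reach from its median; the margin tells how well the one level can stand in for the other in this class, not how accurate either is. Worked on this step, -61.1 kcal/mol less 5.1 kcal/mol makes -66.2 kcal/mol; at ωB97M-V/def2-TZVP the calculation gives -64.7 kcal/mol, a gap of 1.5 kcal/mol, inside the margin.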